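The bonds to be made and broken stand under their atom labels in the reaction as drawn: `C/[N+:5]([O-:2])=[CH:8]/c1ccc(F)cc1.C[C:4]#[CH:6]>>C[N:5]1[O:2][C:4](C)=[CH:6][C@H:8]1c1ccc(F)cc1`. As drawn, from left to right, this step is a 1,3-dipolar cycloaddition of a nitrone to an alkyne.

Two bonds form: C8-C6 and O2-C4. C8-N5, the double bond of the nitrone, drops to a single bond. C6-C4, the triple bond of the alkyne, drops to a double bond. No pair of atoms bonded in the starting molecules is parted in the product. N5-O2 is drawn single on both sides of the arrow, so the drawing shows no change at that bond.

The nitrone brings a chain of three reacting atoms: O2, N5 and C8. O2 carries the formal negative charge and has no other neighbour. N5 carries the formal positive charge and a methyl group. C8 carries one hydrogen and a benzene ring with fluorine in the para position.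

Propyne brings two reacting atoms. C4 carries a methyl group and C6 carries a hydrogen, so the two ends of the alkyne differ. As drawn, the hydrogen-bearing end C6 bonds to C8, and the methyl-bearing end C4 bonds to O2.

At the saddle point, the reacting atoms N5, O2, C4, C6 and C8 form a ring of five atoms.

The product contains a new ring of five atoms, which holds one carbon-carbon double bond. The formal charges on nitrogen and oxygen are gone, and C8 is now a stereocentre, drawn as a single mirror form.

In this class two molecules meet at the saddle point; level, geometries and harmonic frequencies: B3LYP-D3(BJ)/def2-SVP, gas phase; both barriers count from the separated molecules. The energy that vibrations keep at absolute zero, the zero-point energy, differs between starting point and saddle point: that difference is added. 12.0 kcal/mol in electronic energy, 13.0 kcal/mol with zero-point energy: a correction of +1.0 kcal/mol. Over 203 counted reactions of the class: a median of +1.1 kcal/mol, +0.8 kcal/mol to +1.4 kcal/mol for four in five. Adding 1.1 kcal/mol to the electronic barrier of each of these reactions gave the one with zero-point energy to within 0.3 kcal/mol in at least four cases in five: the margin to keep. Here: 12.0 kcal/mol plus 1.1 kcal/mol makes 13.1 kcal/mol, against 13.0 kcal/mol computed: 0.1 kcal/mol apart, inside the margin.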